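How far along its path does the saddle point of this step lie, and does the step go with its class?

We begin at the reactant end of the path, before any bond has started to change. The step as drawn runs `COC(=O)[C:2](/[CH:5]=[N:3]/c1cccc(OC)c1)=[N+:7]=[N-:8]>>COC(=O)[c:2]1[cH:5][n:3](-c2cccc(OC)c2)[n:8][n:7]1`. As drawn, from left to right, this step is a ring closure of an alpha-diazoimine to a 1,2,3-triazole.

Let us read the left-hand structure slowly, atom by atom. It is one open molecule, and the atoms that matter here stand in a row of five: N3 is double-bonded to C5, C5 is single-bonded to C2, C2 is double-bonded to N7, and N7 is double-bonded to N8. The stretch from N3 to C5 is the imine. The stretch from C2 to N8 is the diazo group, and as drawn N7 carries the positive formal charge and N8 the negative one.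

Now the groups on that row. C2 carries a methyl ester group, joined through its carbonyl carbon. C5 carries one hydrogen. N3 carries a benzene ring, and that ring has a methoxy group in the meta position to N3. N7 and N8 carry no group at all, and N8 is the open end of the row.

Turn to the right-hand structure. It holds the same atoms, with nothing lost and nothing gained. Its new ring has five atoms: going round, we meet C2, C5, N3, N8 and N7, with N7 joined back to C2. This ring is the triazole. The methyl ester group stands on C2, the hydrogen on C5 and the substituted benzene ring on N3, so all three groups stay where they were. N7 and N8 are now ring nitrogens with no formal charge.

What has to change between the two? One bond forms as drawn: N3-N8, the new bond between the two ends of the row, and it closes the ring. Draw the product's ring with alternating single and double bonds, and C5-C2 gains double-bond character and N3-C5 and C2-N7 each drop to a single bond. N3 then has three single bonds, to C5, to N8 and to the benzene ring. The bond to follow along the path is N3-N8.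

How far a bond has come means the share that it has made of its change in Wiberg bond order between the path's two ends; energies are electronic, at B3LYP-D3(BJ)/def2-SVP, in the gas phase, counted from the minimum at the reactant end of the path. The barrier comes to 6.9 kcal/mol, the reaction energy to -14.8 kcal/mol. At the saddle point N3-N8 measures 2.26 Å (bond order 0.30). The 54 steps of its class, computed alike, have a median of 20% for how far the forming bond has come at the saddle point, and eight of ten lie between 16% and 23%; here it is 22%: this step lies at the upper edge of that span, within a point of its end. These steps split at their median reaction energy, -22.4 kcal/mol: the more downhill half has its saddle points at a median of 19%, the other half at 21%: in this class the bonds have come less far at the saddle points of the more downhill steps; this step is of the less downhill half. Its class beside two others computed alike, in the order of their median reaction energies; each gives that median and the median of how far the bonds have come at the saddle points: an intramolecular Diels-Alder reaction, 166 steps: -36.3 kcal/mol, 35%; this step's class, 54 steps: -22.4 kcal/mol, 20%; a 1,5-shift of an acyl group between the two oxygens of an enol ester of a 1,3-dicarbonyl compound, 73 steps: +0.3 kcal/mol, 50%. On a next step of this step's class allow for 4 points to either side of the class's median: eight of ten or more of its steps lie within that; less far the more downhill that next step is.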